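`CC[n:1]1[n:9][c:4](-c2cc(F)cc(F)c2)[o:3][c:8]1=O`

Two bonds have to break, C4-O3 and N1-C8, in the reaction `CC[n:1]1[n:9][c:4](-c2cc(F)cc(F)c2)[o:3][c:8]1=O>>CC[N-:1][N+:9]#[C:4]c1cc(F)cc(F)c1.O=[C:8]=[O:3]`. As drawn, from left to right, this step is a loss of carbon dioxide from a 1,3,4-oxadiazol-2(3H)-one to a nitrile imine. The reactant is built on a five-membered ring of N1, N9, C4, O3 and C8, in which the two nitrogens are neighbours and O3 lies between C4 and C8. C8 is a carbonyl carbon: it bears an unlabelled oxygen outside the ring and is bonded within the ring to N1 and O3. N1 carries an ethyl group. C4 carries a phenyl ring with fluorine at both meta positions. Loss of C4-O3 and N1-C8 cuts the ring into two molecules. One of them holds C8, O3 and the unlabelled oxygen; it is carbon dioxide, and C8-O3, a single bond in the reactant, is drawn there as a double bond. The other is the nitrile imine, a chain that runs from N1 through N9 to C4. In it C4-N9 is drawn as a triple bond, N9 bears a formal positive charge and N1 a formal negative charge. N1 is bonded to the ethyl carbon and N9 alone, and C4 has N9 and the fluorinated phenyl ring as its two partners. Barriers are told in electronic energy, at B3LYP-D3(BJ)/def2-SVP; the zero of every barrier is the reactant at its lowest located minimum; no structure was relaxed in a solvent model: each such model acts on the gas-phase geometries as they are. This step's barrier stands at 55.9 kcal/mol in the gas phase and at 52.4 kcal/mol in a conductor-like polarizable continuum model of acetonitrile, a shift of -3.5 kcal/mol with the change of medium. With 111 steps of this class counted, a median shift of -4.0 kcal/mol is found, and a span of -5.4 kcal/mol to -2.7 kcal/mol for eight of ten; this step, itself counted, lies within that span. With a further step of the class in view, take 4.0 kcal/mol off its barrier in the gas phase to estimate the one in the conductor-like model of acetonitrile, plus or minus 1.4 kcal/mol (so far does the span reach from its median); the margin takes up the spread of the shift: how near a continuum model comes to a real solvent is another matter. On the present step 55.9 kcal/mol less 4.0 kcal/mol comes out at 51.9 kcal/mol; the barrier computed in the conductor-like model of acetonitrile is 52.4 kcal/mol; the gap, 0.5 kcal/mol, lies inside the margin; without the 4.0 kcal/mol of the rule the gap is 3.5 kcal/mol.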